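Two bonds have to be made in `C[C:1](C)=[S+:2][O-:9].C[C:5]#[C:6]c1ccc(Br)cc1>>C[C:1]1(C)[S:2][O:9][C:6](c2ccc(Br)cc2)=[C:5]1C`: C1-C5 and O9-C6. No bond is drawn as broken. C1-S2 drops to a single bond, and C5-C6, a triple bond on the left, stands as a double bond on the right. S2 keeps its bonds to C1 and O9.

On the left, `C[C:1](C)=[S+:2][O-:9]` carries a positive formal charge on sulfur and a negative one on oxygen, and its carbon C1 bears two methyl groups. The other partner, `C[C:5]#[C:6]c1ccc(Br)cc1`, has a methyl group on C5 and a bromophenyl group on C6. C1 and O9 are the two ends of the chain through S2, and C5 and C6 are the two atoms of the alkyne, so O9 is joined to the carbon with the bromophenyl group and C1 to the carbon with the methyl group. The drawn product `CC1=C(c2ccc(Br)cc2)OSC1(C)C` carries no formal charges and has a ring of five atoms: three carbons, one sulfur and one oxygen.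

The step drawn here, read from left to right, is a 1,3-dipolar cycloaddition of a sulfine (a thiocarbonyl oxide) to an alkyne.

The path can now be followed from the reactant end. For all that comes, unless something else is named, an energy here is an electronic energy at B3LYP-D3(BJ)/def2-SVP in the gas phase, and a barrier is counted from the complex of the two partners. Likewise, the bond orders are of Wiberg's kind, in the IAO basis and the charges are IAO charges.

How far apart do C1 and C5 stand, and O9 and C6, at an opening point of the path? 3% into the stretch of the path in which the bonds change, the electronic energy at B3LYP-D3(BJ)/def2-SVP in the gas phase stands at 17.5 kcal/mol above the complex of the two partners; C1-C5 is 2.62 Å long (bond order 0.07), O9-C6 is 2.57 Å long (0.05).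

Where on this path does the transition state lie? The transition state comes at 35% of the stretch of the path in which the bonds change. Judged by how far the bond changes have come, the transition state is early. The calculation puts the transition state at a barrier of 26.1 kcal/mol in electronic energy above the complex of the two partners at B3LYP-D3(BJ)/def2-SVP in the gas phase. Beside it stands a barrier of 32.7 kcal/mol in electronic energy above the complex of the two partners at ωB97M-V/def2-TZVP//B3LYP-D3(BJ)/def2-SVP in the gas phase.

The two new bonds are made at the two ends of the chain, C1 and O9. Do C1-C5 and O9-C6 change together or one after the other? Along the path C1-C5 changes before O9-C6. C1-C5 is half changed at 41% of the stretch of the path in which the bonds change, while O9-C6 is half changed at 62% of that stretch. At the transition state, C1-C5 is further along than O9-C6. Along the path the bonds change in one stage.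

And how do C1-C5 and O9-C6 stand once the energy lies beneath that of the complex? 98% into the stretch of the path in which the bonds change, the electronic energy at B3LYP-D3(BJ)/def2-SVP in the gas phase stands at 23.4 kcal/mol below the complex of the two partners; C1-C5 is 1.57 Å long (bond order 0.95), O9-C6 is 1.47 Å long (0.95).

At 98% of that stretch the path is not yet at its end: the energy there lies 21.2 kcal/mol above the minimum at the product end of the path. The calculation gives a -44.6 kcal/mol reaction energy in electronic energy between the minima at the two ends of the path at B3LYP-D3(BJ)/def2-SVP in the gas phase. Oxidised sulfur needs a larger basis than def2-SVP. With the geometries unchanged, a better level, ωB97M-V/def2-TZVP, gives this step a reaction energy of -38.5 kcal/mol.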